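How high is the barrier when the two aromatic rings of this molecule swing past each other? Start with the drawing, which serves for both the start and the end of the motion: `c1cc[cH:4][c:5](c1)-[c:1]1cc(=O)n(C[C@H]2CCc3c(cccc3OCC(O)=O)C2)[n:6][c:7]1-[c:9]1[c:2](cc(OC)c[cH:10]1)[F:8]`

The neural network potential OrbMol v2 yielded energies and geometries.

Now for a read of the structure. One ring is a pyridazinone: six-membered, with two adjacent nitrogens and a carbonyl carbon beside the second nitrogen. That second nitrogen carries a methylene leading to a fused tetrahydronaphthalene, whose aromatic half holds an oxyacetic acid arm. On the pyridazinone, C7 links to C9 of a benzene ring with a methoxy group opposite C9, and C1 links through C5 to a phenyl ring.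

The motion is a rotation about the bond between two aromatic rings, through the flat form.

Next, the neighbours of the turning bond. Around C7-C9, N6 is bare, C1 bears an aryl ring, C10 bears a hydrogen and C2 bears a fluorine. Going through the plane brings C1 past C10 and N6 past C2.

The drawing leaves several things open, and I want them written down. How far apart do the ring planes lean at each stage? Does the connecting bond stretch on the way? How tight do the two passing edges get? Does the phenyl on C1 stay still? Do the two ends differ in energy?

Shape first. In the form it leaves the angle between the two ring planes is about 55°, at the saddle point 0°, in the form it reaches about 55°. At the transition state the torsion angle C1-C7-C9-C2 comes to -179°. C7-C9 is 1.48 Å in the form it leaves, 1.50 Å at the transition state and 1.48 Å in the form it reaches.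

Then the two edges, taken in turn. Where C1 passes C10, the nearest approach is C5···H10 at 2.22 Å. On the edge where N6 faces C2, the closest contact at the saddle point is N6···F8 at 2.54 Å. C1-C5 turns as well on the way.

The potential was built to copy ωB97M-V/def2-TZVPD.

Now the energies, which answer the opening question.

Energies are gas-phase electronic energy, counted from the starting minimum.

The path needs a climb of 8.5 kcal/mol to the saddle point.

The barrier rests on one starting conformer.

End minus start is 0.5 kcal/mol, too little to call one the lower.

One caveat for these notes, on what the path covers.

A second flat form, C1 beside C2, was left out.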